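Let us stay with the board a while. Here is the step as drawn: `O=[C:9]=[C:6](Cl)Cl.C[C:3]#[C:5]C1CCCC1>>C[C:3]1=[C:5](C2CCCC2)[C:6](Cl)(Cl)[C:9]1=O`. C6 carries two chlorine atoms and is doubly bonded to C9, which in turn is doubly bonded to oxygen. C3 carries a methyl group, C5 carries a cyclopentyl ring, and a triple bond joins C3 to C5. Partner A is `O=[C:9]=[C:6](Cl)Cl`, which bears C6 and C9, and partner B is `C[C:3]#[C:5]C1CCCC1`, which bears C3 and C5. The step drawn here, read from left to right, is a [2+2] cycloaddition of a ketene with an alkyne to a cyclobutenone.

Reading the two sides against each other, we see that two bonds form, C6-C5 and C9-C3. C6-C9 drops to a single bond, and C3-C5 ends as a double bond. The product carries a four-membered ring. Both chlorine atoms stay on C6, the methyl group stays on C3 and the cyclopentyl ring stays on C5. The carbon-oxygen double bond is still there on the right-hand side.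

That leaves us with open questions. Do the two new bonds grow in one sweep, or does one of them run ahead? Which partner gives electrons to the other? What does it cost to bend each partner into shape? How high is the climb, and where does the step end?

We go to the transition state. Bond orders are Wiberg bond orders in the IAO basis and charges are IAO charges, at B3LYP-D3(BJ)/def2-SVP. The optimised structure has lengths of 2.80 Å for C6-C5 and 1.72 Å for C9-C3 at the transition state. Which of the two has come further? C9-C3 is further along than C6-C5 at the transition state. For the bond orders, we have C9-C3 with a bond order of 0.56 at the transition state and C6-C5 with a bond order of 0.10. In terms of progress, C9-C3 has made 55% of its change in bond order, and C6-C5 has made 10% of its change in bond order. The crossing itself comes with a single imaginary frequency of 57i cm-1, and of the stretching of the two forming bonds in the imaginary mode, C9-C3 makes up 85%. Where on the path does this structure lie? The two forming bonds have made 33% of their change in bond order on average at the transition state, and the transition state is early.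

Which partner gives electrons? Partner B has given up 0.37 e of charge at the transition state, and partner A has taken up 0.37 e of charge at the transition state. We look at the frontier orbitals next: the gap from the HOMO of partner A to the LUMO of partner B at B3LYP-D3(BJ)/def2-SVP, 7.7 eV, is larger than the gap from the HOMO of partner B to the LUMO of partner A at B3LYP-D3(BJ)/def2-SVP, 4.1 eV.

Now the energies. Let us agree that unless the sentence names something else, read every energy as electronic energy at M06-2X/def2-TZVP on geometries from B3LYP-D3(BJ)/def2-SVP in the gas phase and every barrier as measured from the complex of the two partners. What does the bending cost? The electronic distortion energy of partner A at B3LYP-D3(BJ)/def2-SVP in the gas phase, 29.6 kcal/mol, is larger than that of partner B, 8.5 kcal/mol. The 29.6 kcal/mol of electronic energy to distort partner A, the 8.5 kcal/mol of electronic energy to distort partner B and the electronic interaction energy of -35.8 kcal/mol between them add up to the barrier of 2.3 kcal/mol in electronic energy above the separated molecules at B3LYP-D3(BJ)/def2-SVP in the gas phase.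

And the climb from the complex itself? The calculation gives a 15.0 kcal/mol barrier above the complex of the two partners, in electronic energy at M06-2X/def2-TZVP//B3LYP-D3(BJ)/def2-SVP in the gas phase. Where does the step end? The path closes with a reaction energy of -49.1 kcal/mol between the minima at the two ends of the path, in electronic energy at M06-2X/def2-TZVP//B3LYP-D3(BJ)/def2-SVP in the gas phase.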